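Question: how high is the barrier of the step `CC(=O)OC[C:5]([C-:8](S(C)(=O)=O)[N+:9](C)=[CH2:1])=[O:6]>>CC(=O)OC[C:5]1=[C:8](S(C)(=O)=O)[N:9](C)[CH2:1][O:6]1`, and what exactly does that height count?

The bond to be made is C1-O6: the methylene carbon C1 takes up the carbonyl oxygen O6. Other bonds change their drawn order in the same step. N9-C1 drops to a single bond, C5-O6 drops to a single bond, and C8-C5 rises to a double bond. In the reactant, N9 carries the positive formal charge and C8 the negative one; C8 also bears the methylsulfonyl group, and C5 bears the acetoxymethyl group. The product carries no formal charges and has a five-membered ring. The step drawn here, read from left to right, is a ring closure of an acyl azomethine ylide to a 4-oxazoline.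

How high does the saddle point between these two structures stand? How does that height move as one kind of energy replaces another? From which minimum is it counted?

Here the level is ωB97M-V/def2-TZVP//B3LYP-D3(BJ)/def2-SVP in the gas phase, energies are told in electronic energy and a barrier is measured from the reactant at its lowest located minimum, save where something else is named. The kinds of energy come first, starting from the bare electronic energy. The calculation assigns the step a barrier that comes to 3.1 kcal/mol in electronic energy above the reactant at its lowest located minimum at ωB97M-V/def2-TZVP//B3LYP-D3(BJ)/def2-SVP in the gas phase.

Zero-point energy is next on the way. Zero-point energy is the energy of vibration that every molecule retains even in its lowest vibrational state. With this term the step shows a barrier that comes to 3.3 kcal/mol in electronic energy with zero-point energy above the reactant at its lowest located minimum at ωB97M-V/def2-TZVP//B3LYP-D3(BJ)/def2-SVP in the gas phase. Going from electronic energy to electronic energy with zero-point energy at B3LYP-D3(BJ)/def2-SVP in the gas phase moves the barrier, counted from the reactant at its lowest located minimum, by 0.2 kcal/mol: the two values count as about the same.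

Enthalpy is the following kind. Here the step comes out with a barrier that comes to 2.8 kcal/mol in enthalpy above the reactant at its lowest located minimum at ωB97M-V/def2-TZVP//B3LYP-D3(BJ)/def2-SVP in the gas phase. Going from electronic energy to enthalpy at B3LYP-D3(BJ)/def2-SVP in the gas phase moves the barrier, counted from the reactant at its lowest located minimum, by 0.3 kcal/mol: the two values count as about the same.

Free energy follows, at its plain harmonic treatment to begin with. The step then has a barrier that comes to 4.0 kcal/mol in free energy (harmonic, 1 atm) above the reactant at its lowest located minimum at ωB97M-V/def2-TZVP//B3LYP-D3(BJ)/def2-SVP in the gas phase. Going from electronic energy to free energy (harmonic, 1 atm) at B3LYP-D3(BJ)/def2-SVP in the gas phase moves the barrier, counted from the reactant at its lowest located minimum, by 0.9 kcal/mol: the two values count as about the same.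

The low modes get their own treatment next. That treatment gives the step a barrier that comes to 3.8 kcal/mol in free energy (low modes after Grimme, 1 atm) above the reactant at its lowest located minimum at ωB97M-V/def2-TZVP//B3LYP-D3(BJ)/def2-SVP in the gas phase. Going from electronic energy to free energy (low modes after Grimme, 1 atm) at B3LYP-D3(BJ)/def2-SVP in the gas phase moves the barrier, counted from the reactant at its lowest located minimum, by 0.7 kcal/mol: the two values count as about the same.

The standard state is the last item, as atmospheric pressure gives way to a molar concentration. The harmonic treatment now yields a barrier that comes to 4.0 kcal/mol in free energy (harmonic, 1 M) above the reactant at its lowest located minimum at ωB97M-V/def2-TZVP//B3LYP-D3(BJ)/def2-SVP in the gas phase. The treatment of the low modes yields a barrier that comes to 3.8 kcal/mol in free energy (low modes after Grimme, 1 M) above the reactant at its lowest located minimum at ωB97M-V/def2-TZVP//B3LYP-D3(BJ)/def2-SVP in the gas phase.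

Now the starting point of the count. The count starts from a minimum of the reactant `C=[N+](C)[C-](C(=O)COC(C)=O)S(C)(=O)=O`. Every barrier so far stands on the reactant at its lowest located minimum. The minimum at the reactant end of the path is a starting point of its own. Counted from it, the step has a barrier that comes to 3.7 kcal/mol in electronic energy above the minimum at the reactant end of the path at ωB97M-V/def2-TZVP//B3LYP-D3(BJ)/def2-SVP in the gas phase.

Where does the step lead? The step has a -6.8 kcal/mol reaction energy in electronic energy between the minima at the two ends of the path at B3LYP-D3(BJ)/def2-SVP in the gas phase. The path shows a -10.9 kcal/mol reaction energy in electronic energy between the minima at the two ends of the path at ωB97M-V/def2-TZVP//B3LYP-D3(BJ)/def2-SVP in the gas phase.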